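The forecaster's first thought on seeing the two molecules was that a ring of six reacting atoms would carry the whole change. Look at what the drawn structures ask for. Here is the step with its labels: `C/[CH:3]=[C:6](/C)N.[NH2:1][N:5]=[CH2:9]>>[H]/[N:1]=[N:5]/[CH2:9][C:6](C)(N)[CH2:3]C`. Partner A is `[CH2:9]=[N:5][NH2:1]`, which bears N1, N5, H1 and C9, and partner B is `C/[CH:3]=[C:6](/C)N`, which bears C3 and C6. The N1-H1 bond breaks, the C3-H1 bond forms, and the C6-C9 bond forms. That much anyone can read off the drawing.

How did the reasoning go from there? The forecaster reasoned that C3 should take up the hydrogen readily, and that C6 would then welcome a carbon partner. It thought that the N1-H1 hydrogen would be given away with some ease, and that C9 would be pushed toward C6 by the amino nitrogen. The forecaster argued that the two events should help each other. Against this, it reasoned that both partners would give up conjugation, and that organising the ring should cost something. The forecaster concluded that the barrier would come from weighing this help against these costs. For the geometry, it expected the hydrogen to stand roughly midway on its way to C3, and it expected the carbon-carbon contact to be still long. The forecaster judged that the transition state would be neither near the start nor near the end.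

Now turn to the calculation, and begin with the geometry. Where is the hydrogen at the saddle point? The optimised structure has a C3-H1 distance of 1.27 Å at the transition state, next to an N1-H1 distance of 1.43 Å. On this length, the forecast of 1.42 Å for C3-H1 was 0.15 Å too long, which counts as a hit. And the two carbons? They stand at a C6-C9 distance of 2.42 Å. The forecast of 2.15 Å for C6-C9 was 0.27 Å too short.

How far have the bonds come? One convention before you read on: the bond orders are of Wiberg's kind, in the IAO basis and the charges are IAO charges, at B3LYP-D3(BJ)/def2-SVP. By that count, C3-H1 stands at 57% of its change in bond order at the transition state, and N1-H1 stands at 59% of its change in bond order. For the carbon-carbon bond, C6-C9 stands at 27% of its change in bond order. Over all three, the three forming and breaking bonds have made 48% of their change in bond order on average. As to the place of the saddle point, the blind forecast that the transition state would be central holds: the saddle point is central.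

What does it cost to bend each partner into that shape? You need the convention for the energies here: what follows is electronic energy at ωB97M-V/def2-TZVP on geometries from B3LYP-D3(BJ)/def2-SVP in the gas phase wherever nothing else is named, with each barrier counted from the complex of the two partners. In the split of the climb, the 48.8 kcal/mol of electronic energy to distort partner A, the 16.5 kcal/mol of electronic energy to distort partner B and the electronic interaction energy of -42.0 kcal/mol between them add up to the barrier of 23.3 kcal/mol in electronic energy above the separated molecules at B3LYP-D3(BJ)/def2-SVP in the gas phase.

How high is the climb from the complex? The calculation finds a barrier of 36.0 kcal/mol in electronic energy above the complex of the two partners at M06-2X/def2-TZVP//B3LYP-D3(BJ)/def2-SVP in the gas phase. Beside it stands a barrier of 35.8 kcal/mol in electronic energy above the complex of the two partners at ωB97M-V/def2-TZVP//B3LYP-D3(BJ)/def2-SVP in the gas phase. For the height of the climb, the blind forecast of 26.0 kcal/mol for the barrier in electronic energy above the complex of the two partners at ωB97M-V/def2-TZVP//B3LYP-D3(BJ)/def2-SVP in the gas phase was 9.8 kcal/mol too low.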